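Look at the two partners as drawn, and start with what sits on the reacting atoms. The first is `C=C/[CH:3]=[N+:9](/C)[O-:4]`. Its carbon C3 carries a vinyl group and one hydrogen, and it is double-bonded to N9. N9 bears a methyl group and a formal positive charge, and O4, attached to N9, bears the formal negative charge. The second partner is `FC(F)(F)[C:5]#[CH:7]`. It is an alkyne: C5 carries the trifluoromethyl group, and C7 carries only a hydrogen.

Now the product, `C=C[C@H:3]1[N:9](C)[O:4][CH:7]=[C:5]1C(F)(F)F`. What has been made? A ring of five atoms: C3, N9, O4, C7 and C5. You can read the changes straight off the drawings. C3-C5 forms, and O4-C7 forms. C3-N9 drops to a single bond. C5-C7, drawn triple in the alkyne, is drawn double in the product. So the carbon end of the first partner meets the alkyne carbon with the trifluoromethyl group, and the oxygen end meets the carbon with the hydrogen. The vinyl group on C3 is drawn unchanged on both sides.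

That leaves you with questions that the drawings cannot settle. How many stages does the path have? Where on it does the transition state lie? How long are the two new bonds there, and how high is the top?

Two conventions before we set out. For everything that follows, bond orders are Wiberg bond orders in the IAO basis. And for the energies, the level is B3LYP-D3(BJ)/def2-SVP in the gas phase and the energies are given in electronic energy, unless something else is named; a barrier is counted from the complex of the two partners.

Take the number of stages to begin with: the path runs in one stage. The reacting atoms form a ring of five atoms at the transition state, the same five you counted in the product.

Where is the top? Keep your eye on the two contacts between the partners, carbon to carbon and oxygen to carbon. In the calculation, at 41% of the stretch of the path in which the bonds change the electronic energy at B3LYP-D3(BJ)/def2-SVP in the gas phase is 13.5 kcal/mol above the complex of the two partners, with C3-C5 at 2.30 Å (bond order 0.27), O4-C7 at 1.96 Å (0.40). How does that place the saddle point? Here judged by how far the bond changes have come, the transition state is early.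

How high is it, then? The path's own top corresponds to a barrier of 13.5 kcal/mol in electronic energy above the complex of the two partners at B3LYP-D3(BJ)/def2-SVP in the gas phase. A second treatment on the same geometry gives a barrier of 15.1 kcal/mol in electronic energy above the complex of the two partners at ωB97M-V/def2-TZVP//B3LYP-D3(BJ)/def2-SVP in the gas phase.

You may also ask where each new bond passes its midpoint. For the carbon-carbon contact, C3-C5 reaches half of its change at 58% of the stretch of the path in which the bonds change. For the oxygen-carbon contact, O4-C7 reaches half of its change at 53% of that stretch.

Now go to the product end and look at the same two bonds once more, this time as members of the closed ring. What do their lengths and bond orders look like there, and where does the energy stand? The computed path shows that at 97% of the stretch of the path in which the bonds change the electronic energy at B3LYP-D3(BJ)/def2-SVP in the gas phase is 30.2 kcal/mol below the complex of the two partners, with C3-C5 at 1.60 Å (bond order 0.92), O4-C7 at 1.39 Å (1.06).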